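Which bonds have to be made and broken in `[BH3-:9][NH3+:4].C[C:8](c1c(F)c(F)c(F)c(F)c1F)=[O:3]>>[BH2:9][NH2:4].C[C@H:8](c1c(F)c(F)c(F)c(F)c1F)[OH:3]`? Two new bonds form, H4-O3 and H9-C8, and two bonds break, H4-N4 and B9-H9.

As drawn, from left to right, this step is a transfer of two hydrogens from an amine borane to a carbonyl group.

Which molecules meet here? The amine borane is `[BH3-:9][NH3+:4]`, in which a single bond joins B9 to N4. N4 holds three hydrogens, H4 among them, and B9 holds three hydrogens, H9 among them. As drawn, N4 bears a formal positive charge and B9 a formal negative one. The other molecule, `C[C:8](=[O:3])c1c(F)c(F)c(F)c(F)c1F`, is a ketone, and its carbonyl group joins C8 to O3 by a double bond.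

What sits on the reacting atoms? On the boron and nitrogen side, the answer is short: apart from each other, B9 and N4 carry hydrogens alone. O3 carries nothing beyond its double bond to C8. C8 bears two further groups, a methyl group and a pentafluorophenyl ring. That ring has six carbons and five fluorines. The ring carbon bonded to C8 has no fluorine, and each of its two ring neighbours has one.

Where does each hydrogen go? H4 leaves N4 and ends on O3, while H9 leaves B9 and ends on C8. The two hydrogens start on atoms that are bonded to each other and end on atoms that are bonded to each other. The hydrogen from nitrogen goes to oxygen, and the hydrogen from boron goes to carbon. In the same step, C8-O3 drops to a single bond.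

What stands at the end of the step? One product is the secondary alcohol `C[C@@H:8]([OH:3])c1c(F)c(F)c(F)c(F)c1F`. Its C8 now carries four different groups: the methyl group, the pentafluorophenyl ring, the former H9 and the hydroxyl group made of O3 and the former H4. It is drawn with one definite configuration. The other product is the aminoborane `[BH2:9][NH2:4]`, in which B9 and N4 each hold two hydrogens and no formal charges are drawn.

How far have the four forming and breaking bonds come at the saddle point of this step, and where does that place it among its like?

At B3LYP-D3(BJ)/def2-SVP in the gas phase: electronic energies, counted from the complex of the two partners; a bond's progress is the share made of its change in Wiberg bond order between the path's two ends. 12.8 kcal/mol up to the saddle point, -14.6 kcal/mol from end to end of the path. The saddle point has H4-O3 at 1.34 Å (bond order 0.31), H9-C8 at 1.39 Å (bond order 0.42), H4-N4 at 1.16 Å (bond order 0.58) and B9-H9 at 1.38 Å (bond order 0.50). There the four forming and breaking bonds have come 40% of their way on the mean; in its class, 97 steps computed alike, the median is 38% and eight of ten lie between 35% and 41%: this step lies at the upper edge of that span, within a point of its end. These steps split at their median reaction energy, -15.3 kcal/mol: the more downhill half has its saddle points at a median of 38%, the other half at 39%: within a point of each other: in this class the two halves do not part; this step is of the less downhill half. Its class beside two others computed alike, in the order of their median reaction energies; each gives that median and the median of how far the bonds have come at the saddle points: 222 steps of the kind a diimide reduction of an alkene: -71.4 kcal/mol, 21%; this step's own class, 97 steps: -15.3 kcal/mol, 38%; 73 steps of the kind a 1,5-shift of an acyl group between the two oxygens of an enol ester of a 1,3-dicarbonyl compound: +0.3 kcal/mol, 50%. On a next step of this step's class allow for 3 points to either side of the class's median: eight of ten or more of its steps lie within that.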